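`[H]/N=[C:5](/C)[N:2](C)/[N:1]=[CH:8]/C`

How high is the barrier for moving C5 from N2 to C8 in this molecule, and how close did a blind forecast come?

Let us begin with the forecaster's position. The forecaster could see the structures, the bonds that change, the level of theory and the medium, and it could see no number of the calculation. The step as drawn is this: `[H]/N=[C:5](/C)[N:2](C)/[N:1]=[CH:8]/C>>[H]/N=[C:5](/C)[CH:8](C)/[N:1]=[N:2]/C`. Read the left side slowly. C5 carries a methyl group and an imino nitrogen with its hydrogen, and it is bonded to N2. N2 carries a methyl group and is bonded to N1. N1 is doubly bonded to C8, which carries a methyl group and a hydrogen. On the right side, C5 is bonded to C8, and N1 is doubly bonded to N2, which keeps its methyl group. So C5-C8 forms, N2-C5 breaks, N2-N1 rises to a double bond and C8-N1 drops to a single bond.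

The forecaster reasoned that C5 would walk across the three-atom unit from N2 to C8 in a single event. It pictured a four-centre arrangement with C5 bridging N2 and C8 at once. It judged a suprafacial shift of this kind to be electronically unfavourable. The forecaster thought that the imino nitrogen should soften the cost by pushing its lone pair into C5 as N2-C5 lengthens. It still reasoned that the barrier would be set by breaking a strong carbon-nitrogen sigma bond in a four-membered geometry. The forecaster expected both C5-C8 and N2-C5 to be long at the transition state. The forecaster concluded that the transition state would lie centrally since both bonds should be about equally far along.

Now we can open the calculation, and we start with the energy. Barriers are counted from the minimum at the reactant end of the path; unless something else is named they are given in electronic energy, in the gas phase, at M06-2X/def2-TZVP//B3LYP-D3(BJ)/def2-SVP. For this step the calculation gives a 61.3 kcal/mol barrier in electronic energy above the minimum at the reactant end of the path at M06-2X/def2-TZVP//B3LYP-D3(BJ)/def2-SVP in the gas phase. The blind forecast of 45.0 kcal/mol for the barrier in electronic energy above the minimum at the reactant end of the path at M06-2X/def2-TZVP//B3LYP-D3(BJ)/def2-SVP in the gas phase came out 16.3 kcal/mol too low. For the overall step there is also a reaction energy in electronic energy between the minima at the two ends of the path at M06-2X/def2-TZVP//B3LYP-D3(BJ)/def2-SVP in the gas phase that comes to 4.6 kcal/mol. The saddle point carries a single imaginary frequency of 543i cm-1, and the path runs in one stage.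

Turn to the geometry, taking one bond at a time. The new carbon-carbon bond ends as C5-C8 measuring 1.53 Å at the product end of the path. Back at the top of the climb, the optimised structure has C5-C8 measuring 1.85 Å at the transition state. The forecast of 2.15 Å for C5-C8 came out 0.30 Å too long. The breaking bond starts from N2-C5 measuring 1.40 Å at the reactant end of the path. At the top of the climb the structure has N2-C5 measuring 1.58 Å at the transition state. The forecast of 1.95 Å for N2-C5 came out 0.37 Å too long.

That leaves the look of the transition state. The charges are IAO charges and the bond orders are of Wiberg's kind, in the IAO basis, at B3LYP-D3(BJ)/def2-SVP. The two bonds that form and break stand at a bond order of 0.59 for C5-C8 at the transition state and a bond order of 0.74 for N2-C5. The other two changing bonds show a bond order of 1.61 for N2-N1 and a bond order of 1.15 for C8-N1. C5-C8 stands at 61% of its change in bond order, while N2-C5 stands at 33% of its change in bond order. So the two bonds are less evenly advanced than the forecaster expected, with C5-C8 further along. The two forming and breaking bonds have made 47% of their change in bond order on average. The whole change carries a synchronicity of 0.71 at the transition state. The blind forecast that the transition state would be central holds: the saddle point is central.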